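Take the ketene `CC(C)[C:6](C)=[C:5]=O` and the aldehyde `CC[CH:2]=[O:8]`, and send them down two paths from the same start. What differs between the paths? Look at the products: the cis lactone `CC[C@H:2]1[O:8][C:5](=O)[C@@:6]1(C)C(C)C` on one path and the trans lactone `CC[C@@H:2]1[O:8][C:5](=O)[C@@:6]1(C)C(C)C` on the other. Compare the two drawings atom by atom and you find the same connections throughout, with the opposite configuration at C2 and the same one at C6. So this is a fork of relative configuration, with the bonds shared.

Which bonds are those? You can read them off the whole reaction, written out for the cis lactone path: `CC(C)[C:6](C)=[C:5]=O.CC[CH:2]=[O:8]>>CC[C@@H:2]1[C@:6](C)(C(C)C)[C:5](=O)[O:8]1`. The ketene carbon C6 carries a methyl group and an isopropyl group, and the aldehyde carbon C2 carries an ethyl group and a hydrogen. C6-C2 forms. C5, the carbon in the middle of the ketene unit, takes up the aldehyde oxygen O8, and C5-O8 forms. Two bonds form on each path. C6-C5 drops to a single bond, and C2-O8 drops to a single bond. Count the ring in either drawn lactone and you get four atoms.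

What stays open? How far apart are these atoms at each transition state, and how high does each barrier stand? Which of the two paths has the lower barrier, and by how much? Follow the paths one at a time and let the calculation answer.

Begin with the cis lactone path. Its optimised saddle point has 2.51 Å for C6-C2 and 1.72 Å for C5-O8 at the transition state of the cis lactone path. How far have these bonds come? You need a yardstick for that, and bond orders are Wiberg bond orders in the IAO basis, at B3LYP-D3(BJ)/def2-SVP. On this yardstick, on average the two forming bonds stand at 37% of their change in bond order at the transition state of the cis lactone path. How evenly do the two bonds share the work? The optimised structure comes to a synchronicity of 0.75 at the transition state of the cis lactone path.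

Now walk the trans lactone path through the same questions. Its saddle point has 2.32 Å for C6-C2 and 1.84 Å for C5-O8 at the transition state of the trans lactone path. On average the two forming bonds stand at 34% of their change in bond order. On the question of evenness, this structure comes to a synchronicity of 0.91 at the transition state of the trans lactone path.

How high do these two saddle points stand? Before any number, fix the scale: what follows is electronic energy at ωB97M-V/def2-TZVP on geometries from B3LYP-D3(BJ)/def2-SVP in the gas phase wherever nothing else is named, with each barrier counted from the separated molecules. In the calculation, going from the cis lactone path to the trans lactone path lowers the barrier in electronic energy above the separated molecules at ωB97M-V/def2-TZVP//B3LYP-D3(BJ)/def2-SVP in the gas phase by 2.4 kcal/mol, from 27.6 kcal/mol to 25.2 kcal/mol. The trans lactone path is favoured over the cis lactone path, of the paths computed. The same two saddle points come with a second pair of barriers, and the barrier in electronic energy above the separated molecules at B3LYP-D3(BJ)/def2-SVP in the gas phase on the trans lactone path, 21.7 kcal/mol, is lower than that on the cis lactone path, 23.4 kcal/mol. And on the product side? Of the two lactones, the reaction energy in electronic energy between the separate, relaxed molecules of the two sides at ωB97M-V/def2-TZVP//B3LYP-D3(BJ)/def2-SVP in the gas phase on the cis lactone path, -34.4 kcal/mol, is higher than that on the trans lactone path, -35.6 kcal/mol.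

What sets the two transition states apart? Go through it one question at a time. Where do they stand along the path? The transition state is early in both paths. How far have the forming bonds come on average? The mean share of their change in bond order that the two forming bonds have made at the transition state of the cis lactone path, 37%, and that at the transition state of the trans lactone path, 34%, are about the same. How evenly do they share out the change? The synchronicity at the transition state of the trans lactone path, 0.91, is larger than that at the transition state of the cis lactone path, 0.75. Now take the distances bond by bond, beginning with the bond to the aldehyde oxygen. C5-O8 at the transition state of the trans lactone path, 1.84 Å, is longer than that bond at the transition state of the cis lactone path, 1.72 Å. Then comes the carbon-carbon bond. C6-C2 at the transition state of the trans lactone path, 2.32 Å, is shorter than that bond at the transition state of the cis lactone path, 2.51 Å. Does the barrier go along with the C6-C2 distance at the transition state? In this pair the lower barrier in electronic energy above the separated molecules at ωB97M-V/def2-TZVP//B3LYP-D3(BJ)/def2-SVP in the gas phase goes with the shorter C6-C2 distance at the transition state.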